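What has to be known first is what stands on the page: `C[N+:9](=[CH2:8])[CH2-:2].CCC/[CH:3]=[CH:1]/C>>CCC[C@H:3]1[CH2:2][N:9](C)[CH2:8][C@@H:1]1C`. The forecaster reasoned that a nitrogen carrying only a methyl group and two ends without any withdrawing substituent should make the left-hand molecule a strong electron donor. As drawn, from left to right, this step is a 1,3-dipolar cycloaddition of an azomethine ylide to an alkene. Partner A is `[CH2:8]=[N+:9]([CH2-:2])C`, which bears C2, C8 and N9, and partner B is `C/[CH:1]=[CH:3]/CCC`, which bears C1 and C3. C2 and C8 are both joined to N9, C3 carries the propyl group and C1 carries the methyl group. Two new bonds must form, C8-C1 and C2-C3, and the product is a five-membered ring that holds N9.

How high should the climb be? The forecaster argued that the two alkyl groups should raise the empty orbital of partner B and make it a poor acceptor. The forecaster concluded that the frontier gap should be wider than with an electron-poor alkene and that the barrier should gain height from that.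

How long should the forming bonds be at the saddle point? The forecaster reasoned that any difference between them would have to come from partner B, since its two ends would be the unequal ones. The forecaster judged that the propyl-bearing C3 would be the more encumbered and slightly more electron-rich end and that C2-C3 would stay longer than C8-C1. The forecaster reasoned that both bonds should still be long because a strongly exothermic ring closure should reach its saddle point with the partners still apart. The forecaster concluded that the transition state should be early.

Now the calculation, and the plainest question comes first: how many stages lie between the two ends? The path runs in one stage. The saddle point on that path carries a single imaginary frequency of 286i cm-1. What motion belongs to that mode? C8-C1 makes up 57% of the stretching of the two forming bonds in the imaginary mode, and C2-C3 makes up 43% of the stretching of the two forming bonds in the imaginary mode.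

Next come the energies, and a reader needs to know what they mean. For this text, unless the sentence names something else, read every energy as electronic energy at ωB97M-V/def2-TZVP on geometries from B3LYP-D3(BJ)/def2-SVP in the gas phase and every barrier as measured from the complex of the two partners. Where does the path end? It ends with a -65.4 kcal/mol reaction energy at ωB97M-V/def2-TZVP//B3LYP-D3(BJ)/def2-SVP in the gas phase, in electronic energy, between the minima at the two ends of the path. What do the partners pay to reach the saddle point, and what do they get back there? The electronic distortion energy of partner A at B3LYP-D3(BJ)/def2-SVP in the gas phase, 5.7 kcal/mol, and that of partner B, 5.9 kcal/mol, are about the same. Against that cost stands an electronic interaction energy of -12.7 kcal/mol between the two distorted partners at the transition state at B3LYP-D3(BJ)/def2-SVP in the gas phase. That leaves the height itself, the quantity everything so far has been leading to. The climb comes out as a barrier of 5.8 kcal/mol at ωB97M-V/def2-TZVP//B3LYP-D3(BJ)/def2-SVP in the gas phase, in electronic energy, above the complex of the two partners. The blind forecast of 13.5 kcal/mol for the barrier in electronic energy above the complex of the two partners at ωB97M-V/def2-TZVP//B3LYP-D3(BJ)/def2-SVP in the gas phase turned out 7.7 kcal/mol too high.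

Then the geometry, one bond at a time. The optimised saddle point has C8-C1 measuring 2.46 Å at the transition state. The forecast of 2.20 Å for C8-C1 turned out 0.26 Å too short. For the other forming bond, the same structure has C2-C3 measuring 2.51 Å. The forecast of 2.30 Å for C2-C3 turned out 0.21 Å too short. How do the two compare with each other? C2-C3 at the transition state, 2.51 Å, is longer than C8-C1, 2.46 Å. For scale, the product has C8-C1 measuring 1.56 Å at the product end of the path and C2-C3 measuring 1.55 Å.

A length alone leaves open how much bonding exists at such a distance, so a second measure is needed. Here the bond orders are of Wiberg's kind, in the IAO basis and the charges are IAO charges, at B3LYP-D3(BJ)/def2-SVP. The bond order of C8-C1 at the transition state, 0.25, and that of C2-C3, 0.24, are about the same. What of the bonds inside the partners at that same point? The saddle point has a C8-N9 bond order of 1.33 at the transition state, an N9-C2 bond order of 1.34 and a C1-C3 bond order of 1.65. Has charge crossed between the partners by then? Partner A has given up 0.11 e of charge at the transition state, and partner B has taken up 0.11 e of charge at the transition state.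

One question remains: how far have the forming bonds come? C8-C1 has covered 24% of the way to its product bond order at the transition state, and C2-C3 has covered 23% of the way to its product bond order. The two forming bonds have made 23% of their change in bond order on average. C8-C1 and C2-C3 are about equally far along at the transition state, with a synchronicity of 0.98 at the transition state. On the position of the saddle point along the path, the blind forecast that the transition state would be early holds: the saddle point is early.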